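The dimethoxymethyl member is drawn as `COC(OC)[CH2:8][CH2:9][S@:4](C)=[O:6]>>COC(OC)[CH:8]=[CH2:9].C[S:4][OH:6]`, and the formyl member as `C[S@@:4](=[O:6])[CH2:9][CH2:8]C=O>>C[S:4][OH:6].O=C[CH:8]=[CH2:9]`. The two reactions shown share their class: either one, taken from left to right as drawn, is a sulfoxide syn elimination.

Both reactions have one molecule on the left-hand side and two on the right-hand side. On the left-hand side, a methyl group and O6 stand on S4, and S4 is joined through C9 to C8, which bears H8. On the right-hand side, one molecule has S4 with its methyl group and a single bond to O6, and O6 carries the former H8; the other molecule is an alkene with C9 as its methylene end. The right-hand side has the new H8-O6 bond, and C8-C9 rises to a double bond. The bonds H8-C8 and C9-S4 are gone. The sulfur-oxygen bond is drawn double on the left-hand side and single on the right-hand side. The one group changed between the members stands on C8: a carbon bearing two methoxy groups in the dimethoxymethyl member, and the formyl group in the formyl member. On the left-hand side, this group sits directly on C8, an atom whose bonds change, and next to C9. On the right-hand side, it sits directly on the alkene carbon C8.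

Reaction energies are ranked with their signs, the more negative being the lower, and not ranked at 1.0 kcal/mol or less apart; both reaction energies are defined alike: the difference between the separate, relaxed molecules of the two sides, with the left-hand side subtracted; neither kind of energy has structures of its own: structures and harmonic frequencies are those of B3LYP-D3(BJ)/def2-SVP; the reaction energies compared come from the single level B3LYP-D3(BJ)/def2-SVP, for the gas phase; each free energy is that of ideal gases at 1 atm and 298.15 K; where one molecule becomes two, vibration is traded for the free motion of a further molecule, and the entropy so gained puts the reaction energy in free energy below the electronic one. In electronic energy the dimethoxymethyl member shows a reaction energy of 14.9 kcal/mol, the formyl member one of 11.4 kcal/mol: the formyl member is lower in reaction energy by 3.5 kcal/mol. The reaction energies in free energy are -1.1 kcal/mol (the dimethoxymethyl member) and -3.1 kcal/mol (the formyl member); the two differ by 2.0 kcal/mol, with the formyl member the lower. On paper, the formyl member's reaction forwards and the dimethoxymethyl member's backwards add up to an exchange, whose energy is the formyl member's reaction energy less the dimethoxymethyl member's. The step from electronic energy to free energy changes the reaction energy of the dimethoxymethyl member by -16.0 kcal/mol and that of the formyl member by -14.5 kcal/mol; the difference reads -3.5 kcal/mol in electronic energy and -2.0 kcal/mol in free energy and so changes by 1.5 kcal/mol. From 76 reactions of this class 80 pairs were formed and counted: a pair's difference changes by a median of 0.8 kcal/mol, against 15.6 kcal/mol for a reaction energy alone, both as sizes; in eight pairs out of ten the change is 1.4 kcal/mol or less; for the 46 pairs that can be ranked in electronic energy, the ranking in free energy is the same in 36, reversed in none and too close to call in 10; this pair was itself counted for the class. If a pair is a new one of this class, take the difference in free energy to be its value in electronic energy: within 1.4 kcal/mol of that value eight times out of ten; the ranking is kept in 36 of 46 ranked pairs; one reaction energy alone shifts by 15.6 kcal/mol in the median, at least double the 0.8 kcal/mol of a difference; whether the harmonic treatment is right in itself, these counts do not say. Carried over unchanged, this pair's difference would be off by 1.5 kcal/mol, outside the 1.4 kcal/mol allowed; and the formyl member keeps the lower reaction energy from electronic energy to free energy.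

How often such an estimate holds was counted on some computed cases of the class; for further cases it may hold less often.

The electronic reaction energies are better taken from ωB97M-V/def2-TZVP, which on the same geometries gives +20.6 kcal/mol for the dimethoxymethyl member and +17.4 kcal/mol for the formyl member. In free energy that makes +4.6 kcal/mol for the dimethoxymethyl member and +2.9 kcal/mol for the formyl member, which is uphill, not downhill.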